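I begin with what is drawn. `[N-:1]=[N+:4]=[O:6]` is a chain of three atoms. N1 stands at one end and bears the formal negative charge. N4 stands in the centre and bears the formal positive charge. O6 stands at the other end with no formal charge. Nothing else sits on that chain.

Now `Fc1c(F)c(F)c([C:2]#[CH:7])c(F)c1F`. It has a triple bond between C2 and C7. C7 carries one hydrogen and nothing else. C2 carries a benzene ring with five fluorine atoms on it, and that ring stays untouched on every route I can draw.

Each partner has two ends that can react. That gives two ways to close a ring of five atoms. I write both down. One is `[N-:1]=[N+:4]=[O:6].Fc1c(F)c(F)c([C:2]#[CH:7])c(F)c1F>>Fc1c(F)c(F)c(-[c:2]2[n:1][n:4][o:6][cH:7]2)c(F)c1F`. Here O6-C7 forms and N1-C2 forms, giving `Fc1c(F)c(F)c(-[c:2]2[cH:7][o:6][n:4][n:1]2)c(F)c1F`. I call this the substituted carbon at nitrogen path. On it C2 ends up between N1 and C7, and C7 carries O6.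

The other is `[N-:1]=[N+:4]=[O:6].Fc1c(F)c(F)c([C:2]#[CH:7])c(F)c1F>>Fc1c(F)c(F)c(-[c:2]2[o:6][n:4][n:1][cH:7]2)c(F)c1F`. Here O6-C2 forms and N1-C7 forms, giving `Fc1c(F)c(F)c(-[c:2]2[cH:7][n:1][n:4][o:6]2)c(F)c1F`. This is the substituted carbon at oxygen path. On it C2 ends up between O6 and C7, and C7 carries N1. Both rings hold the same five atoms, C2, C7, N1, N4 and O6. N4 gains no new partner in either. Only the pairing of the ends differs.

What would one expect from the structures alone? The forecaster reasoned that N1 would be the nucleophilic end of the chain, probably mistakenly, since in nitrous oxide that role usually falls to the oxygen. It reasoned that O6 would be a poor nucleophile. The forecaster argued that the fluorinated ring should pull density out of the triple bond. The forecaster expected C7 to be the carbon that best receives a nucleophile, while negative character should gather on C2 beside the ring. The forecaster thought that N1 should also stay clear of the ring by going to C7. The forecaster expected that the substituted carbon at oxygen path would have the lower barrier.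

The level is ωB97M-V/def2-TZVP//B3LYP-D3(BJ)/def2-SVP in the gas phase, the energies are given in electronic energy and a barrier is counted from the separated molecules, unless something else is named. As for the two barriers, the blind forecast that the substituted carbon at oxygen path would have the lower barrier does not hold: the barrier in electronic energy above the separated molecules at ωB97M-V/def2-TZVP//B3LYP-D3(BJ)/def2-SVP in the gas phase on the substituted carbon at nitrogen path, 29.7 kcal/mol, and that on the substituted carbon at oxygen path, 29.4 kcal/mol, are about the same.

I set the two barriers side by side once more. The barrier in electronic energy above the separated molecules at ωB97M-V/def2-TZVP//B3LYP-D3(BJ)/def2-SVP in the gas phase of the substituted carbon at oxygen path and that of the substituted carbon at nitrogen path lie 0.3 kcal/mol apart, which counts as about the same. The substituted carbon at oxygen path and the substituted carbon at nitrogen path lie too close to name a winner.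

I move on to the saddle points, one path at a time. At each of them the reacting atoms form a ring of five atoms. The optimised structure of the nitrogen-bound carbon has O6-C7 at 2.04 Å and N1-C2 at 2.10 Å at the transition state of the substituted carbon at nitrogen path. The rival saddle point shows O6-C2 at 2.23 Å and N1-C7 at 1.95 Å at the transition state of the substituted carbon at oxygen path.

Distances give me geometry. For progress I turn to bond orders: by bond order is meant the Wiberg bond order in the IAO basis, at B3LYP-D3(BJ)/def2-SVP. Side by side, the mean share of their change in bond order that the two forming bonds have made at the transition state of the substituted carbon at nitrogen path, 28%, and that at the transition state of the substituted carbon at oxygen path, 27%, are about the same. I place both saddle points on their paths now. The transition state is early in both paths.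

How evenly do the two new bonds grow within each ring? I take the synchronicity for that. The synchronicity at the transition state of the substituted carbon at nitrogen path, 0.97, is larger than that at the transition state of the substituted carbon at oxygen path, 0.75. Bond by bond, N1-C2 and O6-C7 are about equally far along at the transition state of the substituted carbon at nitrogen path.

I still have the ends of the two paths to look at. Both products are the five-membered rings I drew at the start. The reaction energy in electronic energy between the separate, relaxed molecules of the two sides at ωB97M-V/def2-TZVP//B3LYP-D3(BJ)/def2-SVP in the gas phase on the substituted carbon at nitrogen path, -43.6 kcal/mol, and that on the substituted carbon at oxygen path, -43.4 kcal/mol, are about the same.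

One check remains, on the method that built the geometries. The barrier in electronic energy above the separated molecules at B3LYP-D3(BJ)/def2-SVP in the gas phase on the substituted carbon at nitrogen path, 25.2 kcal/mol, is higher than that on the substituted carbon at oxygen path, 23.6 kcal/mol.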